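Trust nothing but the drawing to begin with. The reaction as drawn is `C[C:1]#[N+:2][CH-:4][C:6](C(F)F)=[CH2:7]>>C[C:1]1=[N:2][CH:4]=[C:6](C(F)F)[CH2:7]1`. On the left, C1 carries a methyl group and stands in a triple bond to N2, which bears the formal positive charge. N2 is bonded to C4, which holds one hydrogen and the formal negative charge. C4 is bonded to C6, and C6 carries the difluoromethyl group. C6 is double-bonded to C7, a methylene end with two hydrogens. The atoms that react therefore run as an open chain: C1, N2, C4, C6, C7.

As drawn, from left to right, this step is a 1,5-electrocyclisation of a C-vinyl nitrile ylide.

On the right, C1 and C7 are bonded, so the chain has closed. The ring in the product as drawn has five members. C1-C7 is the one bond that forms. C1-N2 is triple on the left and double on the right. C4-C6 rises to a double bond, and C6-C7 drops to a single bond. The methyl group stays on C1, the difluoromethyl group stays on C6, and the formal charges on N2 and C4 are gone.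

A drawing gives no distance between C1 and C7, and it gives no energy. Those come from the calculation alone, and a sceptic wants the terms stated. Throughout, barriers are counted from the minimum at the reactant end of the path; unless something else is named they are given in electronic energy, in the gas phase, at B3LYP-D3(BJ)/def2-SVP. Likewise, the charges are IAO charges and the bond orders are of Wiberg's kind, in the IAO basis. The path has a single stage.

Where does the transition state lie? The transition state lies at 33% of the stretch of the path in which the bonds change.

And how far has the bond change come at that point? Judged by how far the bond change has come at the transition state, 25% (under 40% early, over 60% late), the transition state is early; the per cent of the stretch says where it lies on the way, which is another measure.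

C1 and C7 are the atoms to inspect there. How far apart do they stand, and what does the bond between them amount to? 33% into the stretch of the path in which the bonds change, the electronic energy at B3LYP-D3(BJ)/def2-SVP in the gas phase stands at 13.4 kcal/mol above the minimum at the reactant end of the path; C1-C7 is 2.44 Å long (bond order 0.33).

How high is the barrier, and how much of it depends on the method? The calculation gives a barrier in electronic energy above the minimum at the reactant end of the path at B3LYP-D3(BJ)/def2-SVP in the gas phase that comes to 13.4 kcal/mol. Beside it stands a barrier in electronic energy above the minimum at the reactant end of the path at ωB97M-V/def2-TZVP//B3LYP-D3(BJ)/def2-SVP in the gas phase that comes to 10.8 kcal/mol.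

C1-C7 remains the bond to test. What has become of it further along the path? 73% into the stretch of the path in which the bonds change, the electronic energy at B3LYP-D3(BJ)/def2-SVP in the gas phase stands at 4.9 kcal/mol below the minimum at the reactant end of the path; C1-C7 is 1.97 Å long (bond order 0.79).

At 73% of that stretch the path is not yet at its end: the energy there lies 36.7 kcal/mol above the minimum at the product end of the path. The calculation finds a -41.6 kcal/mol reaction energy in electronic energy between the minima at the two ends of the path at B3LYP-D3(BJ)/def2-SVP in the gas phase. This step's reaction energy is better taken from ωB97M-V/def2-TZVP, which on the same geometries gives -50.4 kcal/mol.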